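How close can someone come to this step by reading the structures alone, with no calculation in hand?

The fair place to start is with what the forecaster had in front of it. It could see the two structures, the bonds that change, the level, the medium and what was being asked. It could see no number of the calculation: no energy, no length, no bond order. So let us look at what it looked at.

The whole reaction is drawn as `[N-:8]=[N+:2]=[O:7].CC(=O)c1ccc([C:1]#[C:3]C)cc1>>CC(=O)c1ccc(-[c:1]2[o:7][n:2][n:8][c:3]2C)cc1`. The step drawn here, read from left to right, is a 1,3-dipolar cycloaddition of nitrous oxide to an alkyne. Partner A is `[N-:8]=[N+:2]=[O:7]`, which bears N2, O7 and N8, and partner B is `C[C:3]#[C:1]c1ccc(C(C)=O)cc1`, which bears C1 and C3.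

Read partner A from end to end and you meet N8, then N2 in the middle, then O7. Partner B has a triple bond between C1 and C3. C1 carries the benzene ring, which bears an acetyl group in the para position, and C3 carries a methyl group. On the right of the arrow, O7 is bonded to C1 and N8 to C3, so a ring of five atoms closes: O7, N2, N8, C3 and C1. Those two new bonds, O7-C1 and N8-C3, are what the drawing asks for.

Now follow the forecaster's thinking. The forecaster reasoned that nitrous oxide was a feeble dipole with a tightly bound pi system. It thought that this dipole would be hard to bend into the shape the ring demands. The forecaster thought that the acetyl group would pull electron density out of the triple bond. It concluded that the barrier above the complex should be high.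

In the forecaster's view the two new bonds should differ. The forecaster reasoned that N8 was the nucleophilic end of the dipole (probably a mistake, since in nitrous oxide that end is usually taken to be the oxygen) and that C3 was the more electrophilic alkyne carbon. It expected N8-C3 to be clearly the more advanced bond at the transition state. The forecaster judged that O7 was the electrophilic end (probably the same mistake, since that end is usually taken to be the terminal nitrogen) and that C1 carried the electron-withdrawing aryl group. It expected O7-C1 to lag at a clearly longer distance.

The forecaster pictured a dipole that would have to bend considerably, with both bonds still long next to those of the final ring. It also reasoned that the high barrier would push the saddle some way along. It concluded that the transition state would be central.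

Now we turn to the calculation itself, one question at a time. The level is ωB97X-D/def2-TZVP//B3LYP-D3(BJ)/def2-SVP in the gas phase, the energies are given in free energy (harmonic, 1 M) and a barrier is counted from the complex of the two partners, unless something else is named. Start with the two partners apart and compare their frontier orbitals. Across the pair, the gap from the HOMO of partner B to the LUMO of partner A at B3LYP-D3(BJ)/def2-SVP, 6.0 eV, is smaller than the gap from the HOMO of partner A to the LUMO of partner B at B3LYP-D3(BJ)/def2-SVP, 7.5 eV.

Now the energy of the whole step: the calculation has a reaction energy of -31.0 kcal/mol at ωB97X-D/def2-TZVP//B3LYP-D3(BJ)/def2-SVP in the gas phase, in free energy (harmonic, 1 M), between the minima at the two ends of the path. How high is the pass between those two ends? The barrier in free energy (harmonic, 1 M) above the complex of the two partners in the gas phase, always with the saddle point and the minima on both sides as optimised at B3LYP-D3(BJ)/def2-SVP, comes to 32.5 kcal/mol at B3LYP-D3(BJ)/def2-SVP, 34.3 kcal/mol at B3LYP-D3(BJ)/def2-TZVP, 37.4 kcal/mol at M06-2X/6-311+G(d,p), 32.9 kcal/mol at PBE0-D3(BJ)/def2-SVP and 38.9 kcal/mol at ωB97X-D/def2-TZVP. The blind forecast of 32.0 kcal/mol for the barrier in free energy (harmonic, 1 M) above the complex of the two partners at ωB97X-D/def2-TZVP//B3LYP-D3(BJ)/def2-SVP in the gas phase was 6.9 kcal/mol too low.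

What kind of path is it? Along the path the bonds change in one stage, and the saddle point has a single imaginary frequency of 470i cm-1.

Now the geometry of that saddle point, bond by bond, beginning with the carbon-oxygen contact. The optimised structure has O7-C1 at 2.20 Å at the transition state. The forecast of 2.45 Å for O7-C1 was 0.25 Å too long. Turn to the carbon-nitrogen contact. There the saddle point has N8-C3 at 2.01 Å. The forecast of 2.10 Å for N8-C3 was 0.09 Å too long, which counts as a hit. Compare the finished ring, which has O7-C1 at 1.34 Å at the product end of the path and N8-C3 at 1.38 Å.

How far have the bonds come? For this question, by bond order is meant the Wiberg bond order in the IAO basis, by charge the IAO charge, at B3LYP-D3(BJ)/def2-SVP. The two new bonds stand at an O7-C1 bond order of 0.25 at the transition state and an N8-C3 bond order of 0.38. The bonds inside the partners stand at an O7-N2 bond order of 1.44, an N2-N8 bond order of 2.11 and a C1-C3 bond order of 2.35. Over the saddle point the motion is shared: O7-C1 makes up 33% of the stretching of the two forming bonds in the imaginary mode, and N8-C3 makes up 67% of the stretching of the two forming bonds in the imaginary mode. Measured against the whole path, O7-C1 has made 22% of its change in bond order at the transition state, and N8-C3 has made 31% of its change in bond order. The two forming bonds have made 26% of their change in bond order on average. The blind forecast that the transition state would be central does not hold: this is an early transition state.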